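Study note on one step, drawn as `Fc1ccc([C:9]#[N+:8][O-:7])cc1.c1csc([C:3]#[CH:4])c1>>Fc1ccc(-[c:9]2[n:8][o:7][c:3](-c3cccs3)[cH:4]2)cc1`.

On seeing these structures, the forecaster thought that the aryl groups on both molecules would matter for the barrier. The step drawn here, read from left to right, is a 1,3-dipolar cycloaddition of a nitrile oxide to an alkyne. Partner A is `[O-:7][N+:8]#[C:9]c1ccc(F)cc1`, which bears O7, N8 and C9, and partner B is `[CH:4]#[C:3]c1cccs1`, which bears C3 and C4.

Reading the drawing: C9 carries the fluorophenyl ring and has a triple bond to N8, which has a formal plus charge and a single bond to O7, which has a formal minus charge. C3 carries the thienyl ring and has a triple bond to C4, the terminal alkyne carbon with its hydrogen. Two bonds form, C9-C4 and O7-C3. The product holds a five-membered ring of C9, N8, O7, C3 and C4. The thienyl ring stays on C3, next to the ring oxygen, and the fluorophenyl ring stays on C9.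

I am writing this down in a fixed order for later: the forecast, then the calculation one item at a time.

The aryl groups were expected to conjugate with the reacting pi systems and hold them a little more tightly. That should raise the barrier a little. The thiophene should also polarise the alkyne in the favourable direction, and the forecaster reasoned that the two effects would roughly offset. From there the forecaster reasoned its way to a figure for the barrier.

The forecaster reasoned that C9 and C4 would be the more polarisable, better-matched pair. C9-C4 should then be clearly shorter than O7-C3 at the saddle point.

The forecaster reasoned that turning two pi bonds into two new single bonds would release a great deal of energy. The transition state should then lie early, with both forming bonds still long.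

Now the calculation. The saddle point comes with a single imaginary frequency of 429i cm-1. How long are the new contacts there? At the carbon end of the dipole, the optimised structure has C9-C4 at 2.19 Å at the transition state. The forecast of 2.20 Å for C9-C4 came out 0.01 Å too long, which counts as a hit. At the oxygen end, the same structure shows O7-C3 at 2.45 Å. The forecast of 2.45 Å for O7-C3 came out exactly right, which counts as a hit. For scale, the closed ring has C9-C4 at 1.43 Å at the product end of the path and O7-C3 at 1.35 Å.

How much bonding is there at the saddle point? A convention is needed here: charges are IAO charges and bond orders are Wiberg bond orders in the IAO basis, at B3LYP-D3(BJ)/def2-SVP. The new contacts carry C9-C4 with a bond order of 0.27 at the transition state and O7-C3 with a bond order of 0.16. The dipole and the alkyne carry N8-O7 with a bond order of 1.43, C9-N8 with a bond order of 2.08 and C4-C3 with a bond order of 2.51. Measured against the whole path, C9-C4 has made 22% of its change in bond order, and O7-C3 has made 15% of its change in bond order. The two forming bonds have made 18% of their change in bond order on average. On where the saddle point lies along the path: the blind forecast that the transition state would be early holds: the saddle point is early.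

What happens to the charges? Atom by atom, O7 carries -0.37 e on O7 at the reactant end of the path, then -0.31 e on O7 at the transition state. C4 carries -0.21 e on C4 at the reactant end of the path, then -0.24 e on C4 at the transition state. Between the molecules, the saddle point shows a net charge of 0.00 e on partner A at the transition state and a net charge of 0.00 e on partner B at the transition state.

What do the orbitals of the separate molecules look like? Partner A has the HOMO of partner A at -6.5 eV at B3LYP-D3(BJ)/def2-SVP and the LUMO of partner A at -1.6 eV at B3LYP-D3(BJ)/def2-SVP. Partner B has the HOMO of partner B at -6.3 eV at B3LYP-D3(BJ)/def2-SVP and the LUMO of partner B at -1.3 eV at B3LYP-D3(BJ)/def2-SVP. The gap from the HOMO of partner A to the LUMO of partner B at B3LYP-D3(BJ)/def2-SVP, 5.3 eV, is larger than the gap from the HOMO of partner B to the LUMO of partner A at B3LYP-D3(BJ)/def2-SVP, 4.7 eV.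

Energies come next, with their convention: what follows is electronic energy at ωB97M-V/def2-TZVP on geometries from B3LYP-D3(BJ)/def2-SVP in the gas phase, with each barrier counted from the separated molecules, wherever nothing else is named. What does it cost to bend the two molecules into shape? The electronic distortion energy of partner B at B3LYP-D3(BJ)/def2-SVP in the gas phase, 6.5 kcal/mol, is smaller than that of partner A, 15.7 kcal/mol. That cost has its counterpart in an electronic interaction energy of -11.9 kcal/mol between the two distorted partners at the transition state at B3LYP-D3(BJ)/def2-SVP in the gas phase. The whole step has a reaction energy that comes to -85.5 kcal/mol in electronic energy between the separate, relaxed molecules of the two sides at ωB97M-V/def2-TZVP//B3LYP-D3(BJ)/def2-SVP in the gas phase. A continuum check on the medium belongs here too: going from the gas phase to a conductor-like polarizable continuum model of acetonitrile at B3LYP-D3(BJ)/def2-SVP, in electronic energy, raises the barrier, counted from the separated molecules, by 1.3 kcal/mol.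

How high is the climb? Across the methods, one set of structures, the saddle point and the minima on both sides as optimised at B3LYP-D3(BJ)/def2-SVP, gives a barrier in electronic energy above the separated molecules in the gas phase of 10.4 kcal/mol at B3LYP-D3(BJ)/def2-SVP, 14.8 kcal/mol at B3LYP/6-31G(d), 16.1 kcal/mol at ωB97X-D/6-311+G(d,p), 17.4 kcal/mol at ωB97X-D/def2-TZVP and 14.9 kcal/mol at ωB97M-V/def2-TZVP. The blind forecast of 13.5 kcal/mol for the barrier in electronic energy above the separated molecules at ωB97M-V/def2-TZVP//B3LYP-D3(BJ)/def2-SVP in the gas phase came out 1.4 kcal/mol too low, which counts as a hit.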